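`C[N:2]1[CH2:5][C@@:3](C)(C2OCCO2)[C:7]1=O`

Two bonds have to break here, C3-C7 and C5-N2, and no bond has to be made between atoms that are not already joined. The reaction as drawn is `C[N:2]1[CH2:5][C@@:3](C)(C2OCCO2)[C:7]1=O>>C[N:2]=[C:7]=O.C[C:3](C1OCCO1)=[CH2:5]`. The step drawn here, read from left to right, is a [2+2] cycloreversion of a beta-lactam to an alkene and an isocyanate.

Start with the reactant, `C[N:2]1[CH2:5][C@@:3](C)(C2OCCO2)[C:7]1=O`. Its four-membered ring runs N2, C5, C3, C7 and back to N2. N2 carries a methyl group. C5 is a ring methylene carbon. C3 is a quaternary carbon and the one stereocentre marked in the drawing: it bears a methyl group and a five-membered acetal ring with two oxygens. C7 is the carbonyl carbon of the lactam.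

Cutting the two bonds splits the four-membered ring into two fragments of two ring atoms each. One fragment keeps N2 and C7: that is `C[N:2]=[C:7]=O`, with the methyl group still on N2. C7 now stands between N2 and the oxygen, and N2-C7 rises to a double bond. The other fragment keeps C3 and C5: that is `C[C:3](C1OCCO1)=[CH2:5]`, with the methyl group and the acetal ring still on C3. C5 is now the methylene end of an alkene, and C3-C5 rises to a double bond. The acetal ring goes through as drawn, and every species here is neutral.

Now to the calculation. The setting, unless another is named: electronic energy, B3LYP-D3(BJ)/def2-SVP, the gas phase, with a barrier measured from the minimum at the reactant end of the path. The bond orders are of Wiberg's kind, in the IAO basis and the charges are IAO charges.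

The bonds to watch are C3-C7 and C5-N2. Once 2% of the stretch of the path in which the bonds change lies behind, the electronic energy at B3LYP-D3(BJ)/def2-SVP in the gas phase has come to 30.9 kcal/mol above the minimum at the reactant end of the path; C3-C7 measures 1.52 Å (bond order 0.90), C5-N2 measures 1.70 Å (0.87).

Where does the transition state lie? The transition state is reached at 59% of the stretch of the path in which the bonds change. What do C3-C7 and C5-N2 look like at that spot? Once 59% of the stretch of the path in which the bonds change lies behind, the electronic energy at B3LYP-D3(BJ)/def2-SVP in the gas phase has come to 60.3 kcal/mol above the minimum at the reactant end of the path; C3-C7 measures 1.82 Å (bond order 0.52), C5-N2 measures 2.30 Å (0.23). From the point at 59% of that stretch the energy has 47.1 kcal/mol yet to fall to the minimum at the product end of the path. The calculation gives a 13.2 kcal/mol reaction energy at B3LYP-D3(BJ)/def2-SVP in the gas phase, in electronic energy, between the minima at the two ends of the path.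

How high is the barrier? It comes out as a barrier of 60.3 kcal/mol at B3LYP-D3(BJ)/def2-SVP in the gas phase, in electronic energy, above the minimum at the reactant end of the path. Right beside it stands a barrier of 61.6 kcal/mol at ωB97M-V/def2-TZVP//B3LYP-D3(BJ)/def2-SVP in the gas phase, in electronic energy, above the minimum at the reactant end of the path.

Is the transition state early, central or late? At the transition state the two breaking bonds stand, on average, at 59% of their change in bond order; under 40% counts as early and over 60% as late, so it is central; the per cent of the stretch measures something else, the place on the way. The path has a single stage.

Do C3-C7 and C5-N2 change together or one after the other? Along the path C3-C7 lags behind C5-N2. Where on the way does each of the two reach the middle of its change? C5-N2 is half changed at 43% of the stretch of the path in which the bonds change, and C3-C7 is half changed at 63% of that stretch.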